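`CN1C[CH:6](C)[CH:4]1[NH:5][CH:2]=O`

How does the formyl carbon C2 get from N5 over to C6, and how high is the climb on the way?

Let us begin with the drawing. In the reactant `CN1C[CH:6](C)[CH:4]1[NH:5][CH:2]=O`, C6 carries a methyl group and C4 carries N5. C6 and C4 are neighbours in a four-membered ring, closed by a methylene carbon and a nitrogen that bears a methyl group. N5 carries a hydrogen and the formyl group with C2. The structure on the other side is `[H]/[N:5]=[CH:4]\N(C)C[CH:6](C)[CH:2]=O`: the ring is open, C2 sits on C6 as a formyl group, and C4 and N5 share a double bond. In this step C6-C2 forms, C6-C4 breaks, C2-N5 breaks, and C4-N5 rises to a double bond. At the transition state the reacting atoms form a ring of four atoms.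

From these structures one would expect a costly step. The forecaster reasoned that a four-centre shift should be expensive because the migrating carbon could not overlap well with both partners at once. It argued that the amide bond at C2 would resist cleavage too. The forecaster expected C6-C4 to stretch first since breaking it would build electron density at C6. C6-C2 should form after that, and C2-N5 should break as tetrahedral character developed at C2. The forecaster concluded that the transition state would sit near the middle of the path. It expected two stages on the path: ring opening and then acyl transfer.

Now to the calculation. What follows is electronic energy at B3LYP-D3(BJ)/def2-SVP in the gas phase wherever nothing else is named, with each barrier counted from the minimum at the reactant end of the path. By bond order is meant the Wiberg bond order in the IAO basis. The bonds to watch are C6-C2, C6-C4 and C2-N5. At 1% of the stretch of the path in which the bonds change the electronic energy at B3LYP-D3(BJ)/def2-SVP in the gas phase is 40.1 kcal/mol above the minimum at the reactant end of the path, with C6-C2 at 2.66 Å (bond order 0.01), C6-C4 at 1.67 Å (0.93), C2-N5 at 1.40 Å (1.07).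

Where does the transition state lie? The transition state comes at 52% of the stretch of the path in which the bonds change. Turning to C6, C4 and C2, we find that at 52% of the stretch of the path in which the bonds change the electronic energy at B3LYP-D3(BJ)/def2-SVP in the gas phase is 81.4 kcal/mol above the minimum at the reactant end of the path, with C6-C2 at 2.24 Å (bond order 0.39), C6-C4 at 2.28 Å (0.20), C2-N5 at 1.65 Å (0.67).

How high is that saddle point? The calculation arrives at a barrier of 83.1 kcal/mol in electronic energy above the minimum at the reactant end of the path at ωB97M-V/def2-TZVP//B3LYP-D3(BJ)/def2-SVP in the gas phase. Beside it stands a barrier of 81.4 kcal/mol in electronic energy above the minimum at the reactant end of the path at B3LYP-D3(BJ)/def2-SVP in the gas phase. The blind forecast of 55.0 kcal/mol for the barrier in electronic energy above the minimum at the reactant end of the path at B3LYP-D3(BJ)/def2-SVP in the gas phase came out 26.4 kcal/mol too low. As for the position of the saddle point, the blind forecast that the transition state would be central holds: the three forming and breaking bonds have made 55% of their change in bond order at the transition state, on average: by that measure (under 40% early, over 60% late) it is central; where it lies on the way, in per cent of the stretch, is another measure.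

How do the bonds compare at the saddle point? At the transition state, C6-C2 is less advanced than C6-C4, and C6-C4 is further along than C2-N5 at the transition state. Concerning the sequence, the blind forecast that C6-C4 would change before C6-C2 along the path has the numbers leaning in its favour: they put C6-C4 ahead, though not by enough on every measure for a firm call. The forecast that the path would run in two stages does not hold: the path has a single stage.

At 52% of the stretch of the path in which the bonds change the path is not yet at its end: the energy there lies 78.7 kcal/mol above the minimum at the product end of the path. The step comes with a reaction energy of 2.7 kcal/mol in electronic energy between the minima at the two ends of the path at B3LYP-D3(BJ)/def2-SVP in the gas phase.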